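Before any number is allowed in, what do the drawn structures alone say? The first partner, `Cl[C:9]#[N+:7][O-:1]`, is a chain of three reacting atoms: C9 bears a chlorine atom and is drawn with a triple bond to N7, N7 carries a formal positive charge, and O1 at the end carries a formal negative charge. The second partner, `CO[C:4]1=[CH:5]CCC1=O`, is a five-membered carbon ring with one double bond, C5-C4. C4 bears a methoxy group and sits next to the ring's carbonyl carbon. C5 bears one hydrogen and sits next to a methylene group.

The product is `CO[C@@:4]12C(=O)CC[C@@H:5]1[C:9](Cl)=[N:7][O:1]2`. Reading it against the starting materials, C9-C5 forms and O1-C4 forms. C9-N7 drops to a double bond, and C5-C4 drops to a single bond. A second ring has therefore been joined onto the carbocycle along the C5-C4 edge, and C4 now holds both the methoxy oxygen and O1. The reacting atoms at the transition state form a ring of five atoms: O1, N7, C9, C5 and C4.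

The drawing leaves several things open. Where on the path does the transition state lie? How high is it? Do the two new bonds change side by side or one after the other? Do any intermediates interrupt the path?

To answer any of this, two conventions have to be fixed. On energies: the level is B3LYP-D3(BJ)/def2-SVP in the gas phase and the energies are given in electronic energy, unless something else is named; a barrier is counted from the complex of the two partners. On the electronic measures: charges are IAO charges and bond orders are Wiberg bond orders in the IAO basis.

Start at the reactant end and look at the two gaps that have to close, the one between the chlorine-bearing carbon and the ring's hydrogen-bearing carbon, and the one between the terminal oxygen and the methoxy-bearing carbon. In the calculation, at 1% of the stretch of the path in which the bonds change the electronic energy at B3LYP-D3(BJ)/def2-SVP in the gas phase is 4.3 kcal/mol above the complex of the two partners, with C9-C5 at 2.54 Å (bond order 0.08), O1-C4 at 2.82 Å (0.03).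

The next thing a sceptic needs is the location of the top. On this, the transition state comes at 16% of the stretch of the path in which the bonds change. Its height comes out as a 6.1 kcal/mol barrier in electronic energy above the complex of the two partners at B3LYP-D3(BJ)/def2-SVP in the gas phase. A single-point energy on the same geometry gives a 10.0 kcal/mol barrier in electronic energy above the complex of the two partners at ωB97M-V/def2-TZVP//B3LYP-D3(BJ)/def2-SVP in the gas phase.

Is there a stop on the way beyond the top? The computed profile settles that: the path has a single stage.

Now go to the product end and ask the same thing of the same two contacts: what are their lengths and bond orders, and where does the energy stand? There, at 97% of the stretch of the path in which the bonds change the electronic energy at B3LYP-D3(BJ)/def2-SVP in the gas phase is 39.8 kcal/mol below the complex of the two partners, with C9-C5 at 1.52 Å (bond order 0.97), O1-C4 at 1.62 Å (0.75).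

What remains is the sequence of the two bonds, and for that the midpoint of each bond's own change has to be located. For the carbon-carbon contact, C9-C5 is half changed at 31% of the stretch of the path in which the bonds change. For the oxygen-carbon contact, O1-C4 is half changed at 69% of that stretch. As for the sequence, along the path C9-C5 changes before O1-C4.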